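Which bonds change in the step `C[C@@H]1[C@H](c2ccccc2)[C@@H:7]2[CH:6]=[CH:9][C@H:2]1[C:5](=O)[O:8]2>>O=[C:5]=[O:8].C[C@@H]1[C@H](c2ccccc2)[CH:7]=[CH:6][CH:9]=[CH:2]1`, and what barrier does it have?

The step drawn here, read from left to right, is a retro-Diels-Alder loss of carbon dioxide from the bicyclic adduct of a 2-pyrone and an alkene.

The carbon next to C2 bears a methyl group, and the carbon next to C7 bears a phenyl group. These two substituted carbons are bonded to each other and form one bridge of `C[C@@H]1[C@H](c2ccccc2)[C@@H:7]2[CH:6]=[CH:9][C@H:2]1[C:5](=O)[O:8]2` between C2 and C7. A second bridge is the alkene unit: C6 is bonded to C7, C9 is bonded to C2, and a double bond joins C6 and C9. The third bridge is the lactone unit: C5 carries the carbonyl oxygen and is bonded to C2 and to O8, and O8 is bonded to C7. C2 and C7 are thus the two bridgeheads, each with one hydrogen, and any two of the three bridges make up a six-membered ring with them.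

One molecule gives two. Two bonds break, C2-C5 and C7-O8, and the whole lactone bridge leaves as `O=[C:5]=[O:8]`. In that molecule O8-C5 rises to a double bond, so C5 now bears two double bonds to oxygen. What remains is `C[C@H]1[CH:2]=[CH:9][CH:6]=[CH:7][C@H]1c1ccccc1`, a six-membered carbon ring and a cyclohexadiene. In it C2-C9 rises to a double bond, C6-C7 rises to a double bond, and C9-C6 drops to a single bond. C2 and C7 each keep their hydrogen and now stand in a double bond, and the methyl and phenyl groups stay on their ring carbons.

Both barriers count from the reactant at its lowest located minimum, at B3LYP-D3(BJ)/def2-SVP in the gas phase, with geometries and harmonic frequencies of that level; in this class one molecule passes through the saddle point.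

Vibrations keep half a quantum each even at absolute zero: the zero-point energy; its change on the way to the saddle point goes into the barrier.

31.5 kcal/mol in electronic energy, 28.9 kcal/mol with zero-point energy: a correction of -2.6 kcal/mol.

59 reactions of the class are counted: their median correction is -2.7 kcal/mol, and four of five run from -2.8 kcal/mol to -2.5 kcal/mol.

For a further reaction of the class: its electronic barrier less 2.7 kcal/mol, margin 0.2 kcal/mol: enough in at least four of five counted reactions.

Here: 28.8 kcal/mol with the median correction, 28.9 kcal/mol by the calculation: 0.1 kcal/mol apart, inside the margin.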